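`N#C[C:9](=[CH2:1])[CH-:4][N+:8]#[C:7]c1ccc(F)cc1`

What does the choice of calculation do to the barrier of this step, and what should I allow for on a next step of its class?

A cyano group sits on C9, right next to the reacting end C1, and a fluorophenyl ring sits on C7, the other reacting end, in `N#C[C:9](=[CH2:1])[CH-:4][N+:8]#[C:7]c1ccc(F)cc1>>N#C[C:9]1=[CH:4][N:8]=[C:7](c2ccc(F)cc2)[CH2:1]1`. The step drawn here, read from left to right, is a 1,5-electrocyclisation of a C-vinyl nitrile ylide.

Let us take the reactant along its chain. It is an open-chain molecule with two formal charges: C4 carries one hydrogen and a formal negative charge, and its neighbour N8 carries a formal positive charge. N8 is joined to C7 by a triple bond. C4 is also bonded to C9, and C9 is double-bonded to C1, a methylene end. The two ends of this chain, C7 and C1, are joined by the new bond C7-C1. In the same step, C9-C1 drops to a single bond, C4-C9 rises to a double bond, and the triple bond C7-N8 becomes a double bond. The product is a neutral five-membered ring, and its C1 is a methylene group bonded to both C7 and C9.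

The geometries come from B3LYP-D3(BJ)/def2-SVP; the barriers, electronic energies in the gas phase, count from the reactant at its lowest located minimum. This step's barrier is 11.2 kcal/mol at M06-2X/def2-TZVP and 8.5 kcal/mol at ωB97M-V/def2-TZVP: it moves by -2.7 kcal/mol. In its class, 145 steps computed alike, the same change comes to -3.0 kcal/mol in the median and to between -3.4 kcal/mol and -2.6 kcal/mol in eight of ten: this step lies inside that span. Add the class's median to a barrier at M06-2X/def2-TZVP: in eight of ten or more of these steps the sum lay within 0.4 kcal/mol of the barrier at ωB97M-V/def2-TZVP; on a next step of the class allow for as much. With nothing added this step's barriers at M06-2X/def2-TZVP and at ωB97M-V/def2-TZVP lie 2.7 kcal/mol apart; counting the median in, the sum is 8.2 kcal/mol, the distance 0.3 kcal/mol: within the allowance. This step is one of the 145 steps counted.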